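`O=[C:10]1[C@H:11]2[CH:6]=[C:4](c3ccccc3)[C@@H:9]([O:7]1)[C:5](Br)=[CH:8]2>>O=[C:10]=[O:7].Br[c:5]1[cH:9][c:4](-c2ccccc2)[cH:6][cH:11][cH:8]1`

`O=[C:10]1[C@@H:11]2[CH:6]=[C:4](C(F)(F)F)[C@H:9]([O:7]1)[C:5](Br)=[CH:8]2>>O=[C:10]=[O:7].FC(F)(F)[c:4]1[cH:6][cH:11][cH:8][c:5](Br)[cH:9]1`

The two reactions shown share their class: either one, taken from left to right as drawn, is a retro-Diels-Alder loss of carbon dioxide from the bicyclic adduct of a 2-pyrone and an alkyne.

Both reactions have one molecule on the left-hand side and two on the right-hand side, and the labelled atoms are connected alike in each. The left-hand side of the phenyl member and of the trifluoromethyl member is a bicyclic lactone. Its bridgehead carbons C9 and C11 are linked by three bridges: the lactone bridge through O7 and C10, the double bond C6-C4, and the double bond C8-C5, with bromine on C5. The right-hand side is carbon dioxide, built from C10, O7 and the carbonyl oxygen, and a benzene ring of C4, C6, C11, C8, C5 and C9. Two bonds of the left-hand side are gone on the right-hand side: C11-C10 and C9-O7. No new connection between atoms appears. O7-C10 rises to a double bond. C6-C4 and C8-C5, drawn double on the left-hand side, and C11-C6, C11-C8, C4-C9 and C9-C5, drawn single there, are bonds of the benzene ring on the right-hand side. The one changed group stands on C4: a phenyl group in the phenyl member, a trifluoromethyl group in the trifluoromethyl member. On the left-hand side it sits on a carbon of the double bond C6-C4, next to C9, one end of the broken C9-O7, with C6 between C4 and C11, one end of the broken C11-C10. On the right-hand side it sits on the ring atom C4, with C9 between C4 and the bromine-bearing C5.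

For both members the reaction energy is taken between the separate, relaxed molecules of the two sides, right-hand side less left-hand side; neither the kind of energy nor the level changes: each number is an electronic reaction energy at B3LYP-D3(BJ)/def2-SVP; lower means further towards the negative; at 1.0 kcal/mol or less apart, two reaction energies are too close to call; the structures of reactants and products were optimised once, in the gas phase, and both media use them. In the gas phase, -47.4 kcal/mol is computed as the reaction energy of the phenyl member, -49.0 kcal/mol as that of the trifluoromethyl member: the trifluoromethyl member is lower in reaction energy by 1.6 kcal/mol. Taken in a conductor-like polarizable continuum model of acetonitrile, the reaction energy is -44.6 kcal/mol in the phenyl member's case and -46.2 kcal/mol in the trifluoromethyl member's; the trifluoromethyl member's reaction energy is the lower of the two, by 1.6 kcal/mol. The difference, the trifluoromethyl member's reaction energy less the phenyl member's, is itself a reaction energy: that of a formal exchange, the trifluoromethyl member's reaction run forwards and the phenyl member's run backwards. The phenyl member's reaction energy shifts by +2.8 kcal/mol between the gas phase and the conductor-like model of acetonitrile; the trifluoromethyl member's shifts by +2.8 kcal/mol: the difference stays at -1.6 kcal/mol, the same to the tenth. The count for this class covers 326 pairs built from 245 reactions: by size, reaction energies shift by 3.1 kcal/mol in the median and differences change by 0.3 kcal/mol; eight in ten differences change by no more than 0.5 kcal/mol; ranking is possible in the gas phase for 247 pairs: in the conductor-like model of acetonitrile the ranking comes out the same in 234, opposite in none, too close to call in 13; this pair is part of that count. Given a further pair from this class, estimate the difference in the conductor-like model of acetonitrile by the one in the gas phase; eight times out of ten the two lie within 0.5 kcal/mol; the lower member stays the lower in 234 of 247 pairs that can be ranked; for a single reaction energy the median shift is 3.1 kcal/mol, two times the difference's 0.3 kcal/mol or more; the accuracy of the continuum model is not what these counts test. In this pair the difference is the same to the tenth at both settings, within the rule's 0.5 kcal/mol; and the trifluoromethyl member keeps the lower reaction energy from the gas phase to the conductor-like model of acetonitrile.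

How often such an estimate holds was counted on some computed cases of the class; for further cases it may hold less often.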